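What can be read off the drawings before anything is computed? In `C/[CH:6]=[S+:9]/[O-:3]` the chain of C6, S9 and O3 carries a methyl group and a hydrogen on C6, a formal positive charge on S9 and a formal negative charge on O3. In `CC(C)(C)[C:5]#[CH:1]` the triple bond joins C5, which carries a tert-butyl group, to C1, which carries a hydrogen alone.

Which bonds have to be made? Both ends of the chain must reach the triple bond, and they can do so in two ways. In `C/[CH:6]=[S+:9]/[O-:3].CC(C)(C)[C:5]#[CH:1]>>CC(C)(C)[C:5]1=[CH:1][C@H:6](C)[S:9][O:3]1` the new bonds are C6-C1 and O3-C5: the carbon with the tert-butyl group ends up on oxygen, and this is the substituted carbon at oxygen path, with `C[C@H]1C=C(C(C)(C)C)OS1` as its product. In `C/[CH:6]=[S+:9]/[O-:3].CC(C)(C)[C:5]#[CH:1]>>CC(C)(C)[C:5]1=[CH:1][O:3][S:9][C@@H:6]1C` the new bonds are C6-C5 and O3-C1: the same carbon ends up on C6, and this is the substituted carbon at carbon path, with `C[C@H:6]1[S:9][O:3][CH:1]=[C:5]1C(C)(C)C` as its product. Each product is a ring of five atoms. On both paths C6-S9 drops to a single bond and C1-C5 drops from a triple to a double bond.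

What should one expect from these structures alone? The forecaster reasoned that C6 would be the nucleophilic end of the chain. It thought that the alkyne would offer its best accepting lobe at C1. The forecaster argued that a bond from C6 to C5 would press the methyl group against the very large tert-butyl group. It judged that the small O3 beside that group would avoid this penalty. The forecaster expected that the substituted carbon at oxygen path would have the lower barrier, and it guessed a size for the gap between the two paths.

Energies are given in electronic energy at ωB97M-V/def2-TZVP//B3LYP-D3(BJ)/def2-SVP in the gas phase, unless something else is named, and a barrier is counted from the separated molecules. The blind forecast that the substituted carbon at oxygen path would have the lower barrier holds: the barrier in electronic energy above the separated molecules at ωB97M-V/def2-TZVP//B3LYP-D3(BJ)/def2-SVP in the gas phase on the substituted carbon at oxygen path, 19.5 kcal/mol, is lower than that on the substituted carbon at carbon path, 25.9 kcal/mol. As for the size of the gap, the blind forecast of 3.0 kcal/mol for the gap by which the substituted carbon at oxygen path would lie below the other, both barriers taken in electronic energy above the separated molecules at ωB97M-V/def2-TZVP//B3LYP-D3(BJ)/def2-SVP in the gas phase, came out 3.4 kcal/mol too small.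

How large is the gap itself? The barrier in electronic energy above the separated molecules at ωB97M-V/def2-TZVP//B3LYP-D3(BJ)/def2-SVP in the gas phase of the substituted carbon at carbon path lies 6.4 kcal/mol above that of the substituted carbon at oxygen path. The substituted carbon at oxygen path is favoured over the substituted carbon at carbon path, of the paths computed.

Do the products differ as well? The reaction energy in electronic energy between the separate, relaxed molecules of the two sides at ωB97M-V/def2-TZVP//B3LYP-D3(BJ)/def2-SVP in the gas phase on the substituted carbon at carbon path, -48.0 kcal/mol, is higher than that on the substituted carbon at oxygen path, -53.9 kcal/mol.

What do the two barriers come to at the level used for the geometries? The barrier in electronic energy above the separated molecules at B3LYP-D3(BJ)/def2-SVP in the gas phase on the substituted carbon at oxygen path, 8.7 kcal/mol, is lower than that on the substituted carbon at carbon path, 15.1 kcal/mol.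

What has to be known next is how the two transition states are built. In each of them the reacting atoms form a ring of five atoms. Charges are IAO charges and bond orders are Wiberg bond orders in the IAO basis, at B3LYP-D3(BJ)/def2-SVP.

How far apart are the reacting ends at the saddle points? On one side the calculation finds C6-C1 at 2.12 Å and O3-C5 at 2.37 Å at the transition state of the substituted carbon at oxygen path. The other path has C6-C5 at 2.38 Å and O3-C1 at 2.03 Å at the transition state of the substituted carbon at carbon path. Which of the new bonds has come further on each path? C6-C1 is further along than O3-C5 at the transition state of the substituted carbon at oxygen path, while C6-C5 and O3-C1 are about equally far along at the transition state of the substituted carbon at carbon path. And where do these points stand along the reaction? The transition state is early in both paths.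

What of the alkyne carbons at these points? One saddle point has -0.26 e on C1 at the transition state of the substituted carbon at oxygen path and 0.05 e on C5. The other has -0.11 e on C5 at the transition state of the substituted carbon at carbon path and -0.13 e on C1. At the oxygen end of the chain, the charge on O3 at the transition state of the substituted carbon at oxygen path, -0.75 e, is more negative than that at the transition state of the substituted carbon at carbon path, -0.68 e.

Does the charge on O3 go along with the barrier in this pair?

In this pair the lower barrier in electronic energy above the separated molecules at ωB97M-V/def2-TZVP//B3LYP-D3(BJ)/def2-SVP in the gas phase goes with the more negative charge on O3 at the transition state.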